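`COC(=O)[C@@:4]12C[C@@H](C3CC3)[C@@H:3]([CH:2]=[CH:1]1)[O:8][C:5]2=O`

C4-C5 and C3-O8 are the two bonds that must break in `COC(=O)[C@@:4]12C[C@@H](C3CC3)[C@@H:3]([CH:2]=[CH:1]1)[O:8][C:5]2=O>>COC(=O)[C:4]1=[CH:1][CH:2]=[CH:3][C@H](C2CC2)C1.O=[C:5]=[O:8]`. As drawn, from left to right, this step is a retro-Diels-Alder loss of carbon dioxide from the bicyclic adduct of a 2-pyrone and an alkene. The reactant has two bridgehead carbons, C4 and C3, joined by three bridges. One bridge is the double bond between C1 and C2, with C1 bound to C4 and C2 bound to C3. A further bridge is the ester link: C5, which carries a carbonyl oxygen, is bound to C4 and to O8, and O8 is bound to C3. The remaining bridge is a pair of unlabelled saturated carbons: a methylene bound to C4, and a methine bound to C3 that carries a cyclopropyl group. C4 is a quaternary carbon: beyond C1, C5 and that methylene, it carries a methyl ester group. C3 bears one hydrogen beside C2, O8 and the methine. Each pair of bridges closes a six-membered ring. Breaking C4-C5 and C3-O8 removes the bridge of C5 and O8 from the bicycle. O8-C5 rises to a double bond, and C5 leaves with its two oxygens as carbon dioxide. The new ring is a cyclohexadiene carbocycle: C4-C1 and C2-C3 rise to double bonds, and C1-C2 drops to a single bond. C4 now bears the methyl ester group on a double bond, and C3 is a vinylic carbon with its one hydrogen. Counted from the reactant at its lowest located minimum: electronic energies, gas phase, geometries from B3LYP-D3(BJ)/def2-SVP throughout. 29.0 kcal/mol at B3LYP-D3(BJ)/def2-SVP, 35.9 kcal/mol at ωB97M-V/def2-TZVP: this step's barrier moves by +6.9 kcal/mol between the two. Of its class 244 steps are computed alike: for them that move has a median of +6.9 kcal/mol, and eight of ten lie between +6.3 kcal/mol and +7.3 kcal/mol: this step lies inside that span. Take the barrier at B3LYP-D3(BJ)/def2-SVP of a next step computed alike and add the median of its class; the barrier at ωB97M-V/def2-TZVP should lie within 0.6 kcal/mol of that: in the class itself that held for eight of ten or more of the steps. On this step itself the barrier at B3LYP-D3(BJ)/def2-SVP lies 6.9 kcal/mol from the one at ωB97M-V/def2-TZVP; the median added brings it to 35.9 kcal/mol, 0.0 kcal/mol away: within the allowance. The 244 steps counted include this step.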